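`CC(=O)O[C:6]1=[CH:4][S:1][C:5](C)(C)[CH:3]=[CH:8]1>>CC(=O)O/[C:6]([CH:4]=[S:1])=[CH:8]/[CH:3]=[C:5](C)C`

`CC[C:6]1=[CH:4][S:1][C:5](C)(C)[CH:3]=[CH:8]1>>CC/[C:6]([CH:4]=[S:1])=[CH:8]/[CH:3]=[C:5](C)C`

The two reactions drawn here belong to one class: read from left to right, each is a six-electron ring opening of a 2H-thiopyran, in which the bond from sulfur to the saturated ring carbon breaks, to an open-chain thiocarbonyl compound with a cis middle double bond.

The single change between the two structures is the group on C6: the acetoxy member carries an acetoxy group there, bound through an oxygen atom, and the ethyl member carries an ethyl group, bound through carbon. The rest of the two reactants is identical. Each is a six-membered ring of S1, C4, C6, C8, C3 and C5, with sulfur as its one heteroatom. C5 bears two methyl groups, and C4, C3 and C8 each bear one hydrogen. The ring double bonds are C6-C4 and C3-C8. In both reactions, as drawn, S1-C5 breaks and no bond forms. In the same step, S1-C4, C5-C3 and C8-C6 each rise to a double bond, while C3-C8 and C6-C4 each drop to a single bond. The changed group stands on C6, an atom of neither end of the breaking bond: C4 separates it from S1, and C8 and C3 separate it from C5. C6 is, however, an atom of two bonds whose drawn order changes. In each product, C6 keeps its group and bears the thiocarbonyl unit of C4 and S1, and the chain ends at C5 with its two methyl groups.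

The two barriers have the same kind of zero: the reactant at its lowest located minimum; two barriers that lie 1.0 kcal/mol or less apart count as too close to call; both kinds of energy rest on the geometries computed at B3LYP-D3(BJ)/def2-SVP, and the harmonic frequencies are computed there too; every barrier below is computed at B3LYP-D3(BJ)/def2-SVP in the gas phase; a free energy here means 298.15 K and an ideal gas at 1 atm for every molecule.

In electronic energy the calculation gives 22.3 kcal/mol for the acetoxy member and 24.5 kcal/mol for the ethyl member; the acetoxy member's is the lower by 2.2 kcal/mol.

In free energy one finds a barrier of 20.5 kcal/mol for the acetoxy member and of 22.8 kcal/mol for the ethyl member, a gap of 2.3 kcal/mol with the acetoxy member as the lower.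

Between electronic energy and free energy the two barriers move by -1.8 kcal/mol (the acetoxy member) and -1.7 kcal/mol (the ethyl member); the gap between the two, counted as the ethyl member's barrier less the acetoxy member's, changes from +2.2 kcal/mol to +2.3 kcal/mol, by 0.1 kcal/mol.

Over 263 counted pairs, made of 242 reactions of this class, barriers move by 1.6 kcal/mol in the median, gaps by 0.2 kcal/mol, each taken without its sign; in eight of ten pairs the gap moves by 0.7 kcal/mol at most; of the 160 pairs whose gap is called in electronic energy, the order in free energy is the same in 150, the reverse in none and too close to call in 10; the count takes in this pair too.

For a further pair of this class, what the gap is in electronic energy serves as the estimate in free energy, and eight of ten stay within 0.7 kcal/mol of that; the barriers themselves move at least twice as far: 1.6 kcal/mol in the median against 0.2 kcal/mol; these numbers are on the change of the kind of energy alone, not on how true the harmonic treatment is.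

Here the gap moves by 0.1 kcal/mol, which is within the allowance of 0.7 kcal/mol; the order of the two holds, with the acetoxy member the lower in electronic energy as in free energy.

How often such an estimate holds was counted on some computed cases of the class; for further cases it may hold less often.

Outside that comparison, on the same geometries, the more reliable ωB97M-V/def2-TZVP gives electronic barriers of 30.7 kcal/mol for the acetoxy member and 32.9 kcal/mol for the ethyl member.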